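`O=[C:7]=[CH:2]Cl.Fc1ccc([CH:4]=[O:9])cc1>>O=[C:7]1[C@@H:2](Cl)[C@@H:4](c2ccc(F)cc2)[O:9]1`

`O=[C:7]=[CH:2]Cl.FC(F)(F)c1ccc([CH:4]=[O:9])cc1>>O=[C:7]1[C@H:2](Cl)[C@H:4](c2ccc(C(F)(F)F)cc2)[O:9]1`

Taken from left to right as drawn, the one reaction is a [2+2] cycloaddition of a ketene with a carbonyl compound to a beta-lactone and so is the other.

Notes to self: the 4-fluorophenyl member and the 4-(trifluoromethyl)phenyl member start from the same ketene, `O=[C:7]=[CH:2]Cl`, where C2 and C7 are joined by a double bond and C2 carries the chlorine. The partner on the left-hand side is an aromatic aldehyde, with a double bond between C4 and O9: `Fc1ccc([CH:4]=[O:9])cc1` in the 4-fluorophenyl member, `FC(F)(F)c1ccc([CH:4]=[O:9])cc1` in the 4-(trifluoromethyl)phenyl member.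

The right-hand side of each is one molecule, a beta-lactone with a four-membered ring: `O=[C:7]1[C@@H:2](Cl)[C@@H:4](c2ccc(F)cc2)[O:9]1` for the 4-fluorophenyl member, `O=[C:7]1[C@H:2](Cl)[C@H:4](c2ccc(C(F)(F)F)cc2)[O:9]1` for the 4-(trifluoromethyl)phenyl member. Two bonds are new there, C2-C4 and C7-O9, and they close the ring through C7, C2, C4 and O9. The two double bonds are gone: C2-C7 drops to a single bond, and C4-O9 drops to a single bond.

The one group changed is the aryl group on C4, 4-fluorophenyl in one member and 4-(trifluoromethyl)phenyl in the other. On the left-hand side it sits on the aldehyde carbon C4, on the right-hand side on the ring carbon C4: on both sides directly on an atom whose bonds change. The swap itself, fluorine for the trifluoromethyl group, lies further off, at the para position of the benzene ring, counted from the ring carbon bonded to C4.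

The reaction energies compared are electronic ones, from the single level B3LYP-D3(BJ)/def2-SVP; reaction energies are ranked with their signs, the more negative being the lower, and not ranked at 1.0 kcal/mol or less apart; the four numbers rest on the structures optimised in the gas phase; both reaction energies are defined alike: the difference between the separate, relaxed molecules of the two sides, with the left-hand side subtracted.

The reaction energies in the gas phase are -32.1 kcal/mol (the 4-fluorophenyl member) and -33.3 kcal/mol (the 4-(trifluoromethyl)phenyl member); the two differ by 1.2 kcal/mol, with the 4-(trifluoromethyl)phenyl member the lower.

The 4-fluorophenyl member's reaction energy in a conductor-like polarizable continuum model of toluene amounts to -32.6 kcal/mol, the 4-(trifluoromethyl)phenyl member's to -33.8 kcal/mol: a difference of 1.2 kcal/mol, and the 4-(trifluoromethyl)phenyl member lies lower.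

The difference, the 4-(trifluoromethyl)phenyl member's reaction energy less the 4-fluorophenyl member's, is what a formal exchange would cost or give: the 4-(trifluoromethyl)phenyl member's reaction forwards together with the 4-fluorophenyl member's backwards.

The shifts from the gas phase to the conductor-like model of toluene are -0.5 kcal/mol (the 4-fluorophenyl member) and -0.5 kcal/mol (the 4-(trifluoromethyl)phenyl member); the difference is -1.2 kcal/mol both times: unchanged to the tenth.

For this class the count runs over 461 pairs, which draw on 357 reactions: the median shift of a reaction energy is 0.2 kcal/mol in size, the median change of a difference 0.2 kcal/mol; eight in ten differences change by 0.4 kcal/mol or less; 393 pairs can be ranked in the gas phase, and in the conductor-like model of toluene the ranking is unchanged in 387, reversed in none and lost, as too close, in 6; this pair was itself counted.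

Looking ahead to the next pair of this class, the difference in the gas phase serves as the estimate in the conductor-like model of toluene, to within 0.4 kcal/mol eight times out of ten; the ranking is kept in 387 of 393 ranked pairs; here the difference is no steadier than a single reaction energy, whose median shift is 0.2 kcal/mol against 0.2 kcal/mol; the accuracy of the continuum model is not what these counts test.

In this pair the difference is the same to the tenth at both settings, within the rule's 0.4 kcal/mol; in the gas phase as in the conductor-like model of toluene, the lower reaction energy belongs to the 4-(trifluoromethyl)phenyl member.

How often such an estimate holds was counted on some computed cases of the class; for further cases it may hold less often.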